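In the diazo compound `C[CH:5]=[N+:2]=[N-:8]`, C5 carries a methyl group and one hydrogen and is bonded to the central nitrogen N2, while N8 stands at the end of the chain. In the alkene `CCO[CH:3]=[C:4](C)C`, C3 carries one hydrogen and an ethoxy group, attached through its oxygen, and C4 carries two methyl groups. The reaction as drawn joins the two molecules: `C[CH:5]=[N+:2]=[N-:8].CCO[CH:3]=[C:4](C)C>>CCO[C@H:3]1[C@@H:5](C)[N:2]=[N:8][C:4]1(C)C`. As drawn, from left to right, this step is a 1,3-dipolar cycloaddition of a diazo compound to an alkene. C5-C3 and N8-C4 form as new bonds, C3-C4 drops to a single bond, and C5-N2 drops to a single bond. The product holds a five-membered ring: C3 bears the ethoxy group, C5 the methyl group, C4 both of its methyl groups, and the two nitrogens stand between C5 and C4. At the saddle point the reacting atoms form a ring of five atoms.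

That saddle point and the minima on both sides were optimised at B3LYP-D3(BJ)/def2-SVP, and every other level here is a single point on those geometries. How high is the barrier for this step, and what is the reaction energy? What does each other level give on the same structures, and how far does each barrier differ from that of the geometry's own level?

Here the level is B3LYP-D3(BJ)/def2-SVP in the gas phase, energies are told in electronic energy and a barrier is measured from the separated molecules, save where something else is named. For this step the calculation yields a barrier that comes to 14.5 kcal/mol above the separated molecules, in electronic energy at B3LYP-D3(BJ)/def2-SVP in the gas phase. Across the whole step it has a reaction energy that comes to -33.0 kcal/mol between the separate, relaxed molecules of the two sides, in electronic energy at B3LYP-D3(BJ)/def2-SVP in the gas phase.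

The first single point keeps the functional of the optimisation and swaps the basis set; it returns a barrier that comes to 13.4 kcal/mol above the separated molecules, in electronic energy at B3LYP-D3(BJ)/6-31G(d)//B3LYP-D3(BJ)/def2-SVP in the gas phase. The same single point has a reaction energy that comes to -36.2 kcal/mol between the separate, relaxed molecules of the two sides, in electronic energy at B3LYP-D3(BJ)/6-31G(d)//B3LYP-D3(BJ)/def2-SVP in the gas phase.

A second functional then enters, with two basis sets in turn. The first of this pair brings a barrier that comes to 15.8 kcal/mol above the separated molecules, in electronic energy at M06-2X/6-31G(d)//B3LYP-D3(BJ)/def2-SVP in the gas phase. Beside it stands a reaction energy that comes to -42.7 kcal/mol between the separate, relaxed molecules of the two sides, in electronic energy at M06-2X/6-31G(d)//B3LYP-D3(BJ)/def2-SVP in the gas phase. Set against B3LYP-D3(BJ)/def2-SVP, M06-2X/6-31G(d)//B3LYP-D3(BJ)/def2-SVP raises the barrier, counted from the separated molecules, by 1.3 kcal/mol; both barriers are in electronic energy in the gas phase. The other basis set of the pair brings a barrier that comes to 16.8 kcal/mol above the separated molecules, in electronic energy at M06-2X/6-311+G(d,p)//B3LYP-D3(BJ)/def2-SVP in the gas phase. Its companion is a reaction energy that comes to -39.8 kcal/mol between the separate, relaxed molecules of the two sides, in electronic energy at M06-2X/6-311+G(d,p)//B3LYP-D3(BJ)/def2-SVP in the gas phase. Set against B3LYP-D3(BJ)/def2-SVP, M06-2X/6-311+G(d,p)//B3LYP-D3(BJ)/def2-SVP raises the barrier, counted from the separated molecules, by 2.3 kcal/mol; both barriers are in electronic energy in the gas phase.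

The last two single points share a basis set and differ in functional. One of them returns a barrier that comes to 20.9 kcal/mol above the separated molecules, in electronic energy at ωB97X-D/def2-TZVP//B3LYP-D3(BJ)/def2-SVP in the gas phase. With it comes a reaction energy that comes to -36.5 kcal/mol between the separate, relaxed molecules of the two sides, in electronic energy at ωB97X-D/def2-TZVP//B3LYP-D3(BJ)/def2-SVP in the gas phase. Set against B3LYP-D3(BJ)/def2-SVP, ωB97X-D/def2-TZVP//B3LYP-D3(BJ)/def2-SVP raises the barrier, counted from the separated molecules, by 6.4 kcal/mol; both barriers are in electronic energy in the gas phase. The final single point returns a barrier that comes to 18.2 kcal/mol above the separated molecules, in electronic energy at ωB97M-V/def2-TZVP//B3LYP-D3(BJ)/def2-SVP in the gas phase. For the two sides of the step it has a reaction energy that comes to -40.4 kcal/mol between the separate, relaxed molecules of the two sides, in electronic energy at ωB97M-V/def2-TZVP//B3LYP-D3(BJ)/def2-SVP in the gas phase. Set against B3LYP-D3(BJ)/def2-SVP, ωB97M-V/def2-TZVP//B3LYP-D3(BJ)/def2-SVP raises the barrier, counted from the separated molecules, by 3.7 kcal/mol; both barriers are in electronic energy in the gas phase.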